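Start with the groups flanking the moving bond: a chlorine and a methoxy group appear there in each of these compounds. In `[c:7]1([O:5]C)[c:8](-[n:4]2[c:1]3c(n[cH:3]2)c(N(CCCC)CC)nc([n:6]3)C)[c:2](Cl)cc(OC)c1`, case A, a benzene ring hangs from a purine through N4-C8, and the bond leaves the purine from the azole part of its fused system. In `[O:10](C)[c:13]1[c:12](-[c:15]2[c:11](cn[n:14]2[CH3:9])Cl)[cH:16]c(cc1)NC(Nc1cc(F)c(cc1)F)=O`, case B, a benzene ring joins a pyrazole through C12-C15, and a urea tail hangs from that benzene ring.

The step, each time, is a turn about the bond that joins two aromatic rings, through the plane.

The pair share a layout at that spot: each bond links a benzene ring to an azole ring, and each has a chlorine and a methoxy group on its flanks. They part on the placing of those groups. In case A both ride on the benzene ring, whereas in case B the methoxy group stays on the benzene ring and the chlorine sits across the bond on the pyrazole, along with a methyl group on the ring nitrogen. The bond itself also differs, nitrogen to carbon in case A and carbon to carbon in case B.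

OrbMol v2 (a neural network potential) provided both energies and geometries.

Take case A first, and keep your eye on the purine edge. Of the four atoms beside the axis of case A, C2 bears a chlorine, C7 bears a methoxy group, C1 belongs to a fused ring and C3 bears a hydrogen. C1 is bonded to N6, a ring nitrogen of the purine, and C7 is bonded to O5, the methoxy oxygen. At the transition state C1 of case A faces C7 and C3 faces C2. Where C1 of case A passes C7, N6···O5 closes to 2.52 Å in the transition structure. The angle between the two ring planes of case A goes from about 75° before the turn to 5° in the transition state and to about 75° after the turn.

Barriers count from the starting form, as gas-phase electronic energy.

The path for that turn gives a barrier of 27.5 kcal/mol for case A.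

One starting conformer of each molecule was followed.

The end minus the start of case A is 0.1 kcal/mol, too little to call one the lower.

Turn now to the pyrazole compound, where the flanking groups are shared out between the rings. Next to the axis of case B, C16 bears a hydrogen, C13 bears a methoxy group, N14 bears a methyl group and C11 bears a chlorine. O10 is the methoxy oxygen on C13, and H9 belongs to the methyl group on N14. Going through the plane brings C13 of case B past N14 and C16 past C11. On the edge where C13 of case B faces N14, the closest contact at the transition state is O10···H9 at 2.32 Å. The twist about C12-C15 of case B goes from about 60° before the turn to 0° at the saddle point and to about 60° after the turn. The path for this turn runs through a saddle point 15.2 kcal/mol above the start for case B.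

Each molecule has a single computed transition state here, and more may exist.

The end minus the start of case B is 0.1 kcal/mol, too little to call one the lower.

Case A has the higher barrier, 12.3 kcal/mol above that of case B.

Now go back to the drawings for the rest of each structure.

The molecules differ in more than the groups next to the axis.

Case A carries a butyl ethyl amino group and a methyl group on its purine and another methoxy group on its benzene ring, and case B carries the urea with its fluorinated phenyl ring.

The potential mimics ωB97M-V/def2-TZVPD.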